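`C/[CH:7]=[CH:6]/[CH:5]=[CH2:8].Brc1ccc(C[CH:4]=[O:9])cc1`

C7, C6, C5 and C8 make up the diene chain of `[CH2:8]=[CH:5]/[CH:6]=[CH:7]/C`, with a methyl group on C7 and a methylene end at C8. In the aldehyde `[O:9]=[CH:4]Cc1ccc(Br)cc1`, the carbonyl carbon C4 carries one hydrogen and the bromobenzyl group, and O9 is the carbonyl oxygen.

The reaction as drawn is `C/[CH:7]=[CH:6]/[CH:5]=[CH2:8].Brc1ccc(C[CH:4]=[O:9])cc1>>C[C@@H:7]1[CH:6]=[CH:5][CH2:8][C@H:4](Cc2ccc(Br)cc2)[O:9]1`.

The step drawn here, read from left to right, is a hetero-Diels-Alder reaction of a diene with a heterodienophile.

What must change? Two bonds form: C8-C4 and C7-O9. C5-C6 rises to a double bond, while C8-C5, C6-C7 and C4-O9 each drop to a single bond. The product is a six-membered ring holding one oxygen.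

What might the structures promise for the climb? The forecaster reasoned that neither partner was activated. It thought the aldehyde carbon bore no electron-withdrawing substituent. The forecaster judged the bromine too distant to reach the reacting center. The lone methyl was expected to give the diene only a mild electron push. A plain carbonyl should be a poor dienophile compared with an alkene. The forecaster concluded that nothing in the structures would ease the climb.

What might the structures promise for the energy released? Two new sigma bonds should replace a carbon-carbon pi bond and the carbonyl pi bond. The forecaster expected a downhill step. It reasoned that the strong carbonyl pi bond would make the gain smaller than in an all-carbon cycloaddition. The lost conjugation of the diene should add a further cost.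

How high is the saddle point? It is the endo one, with the reacting atoms in a ring of six. For the height, what follows is electronic energy at ωB97M-V/def2-TZVP on geometries from B3LYP-D3(BJ)/def2-SVP in the gas phase, with each barrier counted from the separated molecules, wherever nothing else is named. The climb comes out as a barrier of 19.9 kcal/mol above the separated molecules, in electronic energy at ωB97M-V/def2-TZVP//B3LYP-D3(BJ)/def2-SVP in the gas phase.

The blind forecast of 32.0 kcal/mol for the barrier in electronic energy above the separated molecules at ωB97M-V/def2-TZVP//B3LYP-D3(BJ)/def2-SVP in the gas phase lies 12.1 kcal/mol over the calculated value.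

Does that height depend on the kind of energy quoted? Zero-point energy is the energy that the vibrations of a molecule keep even in their lowest state. The first correction gives a barrier of 22.4 kcal/mol above the separated molecules, in electronic energy with zero-point energy at ωB97M-V/def2-TZVP//B3LYP-D3(BJ)/def2-SVP in the gas phase. Enthalpy comes next, with a barrier of 21.3 kcal/mol above the separated molecules, in enthalpy at ωB97M-V/def2-TZVP//B3LYP-D3(BJ)/def2-SVP in the gas phase. The step to free energy brings a barrier of 36.4 kcal/mol above the separated molecules, in free energy (harmonic, 1 atm) at ωB97M-V/def2-TZVP//B3LYP-D3(BJ)/def2-SVP in the gas phase. Treating the low modes separately brings a barrier of 37.0 kcal/mol above the separated molecules, in free energy (low modes after Grimme, 1 atm) at ωB97M-V/def2-TZVP//B3LYP-D3(BJ)/def2-SVP in the gas phase.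

The standard state is the final choice on this ladder. With the low modes treated that way, the calculation arrives at a barrier of 35.1 kcal/mol above the separated molecules, in free energy (low modes after Grimme, 1 M) at ωB97M-V/def2-TZVP//B3LYP-D3(BJ)/def2-SVP in the gas phase. The harmonic counterpart is a barrier of 34.5 kcal/mol above the separated molecules, in free energy (harmonic, 1 M) at ωB97M-V/def2-TZVP//B3LYP-D3(BJ)/def2-SVP in the gas phase.

Where does the step lead? The path ends with a -21.5 kcal/mol reaction energy between the minima at the two ends of the path, in electronic energy at ωB97M-V/def2-TZVP//B3LYP-D3(BJ)/def2-SVP in the gas phase. The geometry method gives a -18.5 kcal/mol reaction energy between the minima at the two ends of the path, in electronic energy at B3LYP-D3(BJ)/def2-SVP in the gas phase. The step has a -30.2 kcal/mol reaction energy between the separate, relaxed molecules of the two sides, in electronic energy at ωB97M-V/def2-TZVP//B3LYP-D3(BJ)/def2-SVP in the gas phase.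

The blind forecast of -14.0 kcal/mol for the reaction energy in electronic energy between the separate, relaxed molecules of the two sides at ωB97M-V/def2-TZVP//B3LYP-D3(BJ)/def2-SVP in the gas phase lies 16.2 kcal/mol over the calculated value.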